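At the reactant end of the path, before any bond has started to change, both partners are intact. The step as drawn is `[CH:8]#[N+:6][CH2-:5].Cc1ccc([C:7]#[C:1]C)cc1>>Cc1ccc([C:7]2=[C:1](C)[CH2:5][N:6]=[CH:8]2)cc1`. The step drawn here, read from left to right, is a 1,3-dipolar cycloaddition of a nitrile ylide to an alkyne.

The nitrile ylide, `[CH:8]#[N+:6][CH2-:5]`, is a chain of three heavy atoms. C8 stands at one end and carries a single hydrogen. N6 stands in the middle and bears the formal positive charge. C5 stands at the other end, a methylene carbon with two hydrogens, and bears the formal negative charge. As drawn, a triple bond joins C8 to N6 and a single bond joins N6 to C5. Hydrogen is thus the sole substituent at both termini of the chain.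

The alkyne, `Cc1ccc([C:7]#[C:1]C)cc1`, has its triple bond between C7 and C1, and the two ends of that bond carry different groups. C7 bears an aryl group, a benzene ring with a methyl group in the para position, and C1 bears a methyl group. The drawing pairs the termini of the chain with the ends of the alkyne in one definite way: C8, with its hydrogen, is joined to the aryl-bearing C7, and the methylene carbon C5 is joined to the methyl-bearing C1.

Two bonds form, C8-C7 and C5-C1, and neither partner loses an atom. C7-C1 is triple in the alkyne and double in the product. The carbon-nitrogen triple bond of the ylide likewise appears as a double bond in the product, between the same two atoms. N6-C5 is drawn single on both sides. The formal charges of the ylide are absent from the product.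

The product, `C[C:1]1=[C:7](c2ccc(C)cc2)[CH:8]=[N:6][CH2:5]1`, holds a five-membered ring with one nitrogen atom in it. Going round that ring from the aryl-bearing carbon, the atoms run C7, C1, C5, N6, C8 and back to C7. C5 is a ring methylene between C1 and N6, and C8 still carries its hydrogen. The aryl group stands on C7 and the methyl group on C1, at the two ends of the carbon-carbon double bond of the ring.

How far a bond has come means the share that it has made of its change in Wiberg bond order between the path's two ends; energies are electronic, at B3LYP-D3(BJ)/def2-SVP, in the gas phase, counted from the complex of the two partners. The barrier comes to 15.9 kcal/mol, the reaction energy to -83.5 kcal/mol. The saddle point has C8-C7 at 2.50 Å (bond order 0.19) and C5-C1 at 2.39 Å (bond order 0.23). 20%: so far, on the mean, the two forming bonds have come at the saddle point; over 207 steps of the class, computed alike, the median is 19%, and the middle eight tenths run from 16% to 20%: this step lies at the upper edge of that span, within a point of its end. Cut in two at their median reaction energy, -86.8 kcal/mol, these steps stand so: the more downhill half has its saddle points at a median of 18%, the other half at 19%: within a point of each other: in this class the two halves do not part; this step is of the less downhill half. The 167 classes computed alike, cut in three by their median reaction energies: in the most downhill third (-107.9 kcal/mol to -35.0 kcal/mol) the classes' saddle points lie at a median of 26%, in the middle third at 39%, in the third at the uphill end (-7.8 kcal/mol to +38.4 kcal/mol) at 51%; this step's class, at -86.8 kcal/mol, is of the first third; for related steps textbooks know this direction, the more downhill the earlier the saddle point, as the Hammond postulate. In this step's class the bonds have come within 3 points of the class's median in eight of ten or more of the steps: so much to allow for on a next step of the class.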